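We put the step on the board, `NC(=O)[C:5](CCC/[CH:7]=[CH:9]/[CH:8]=[CH2:2])=[CH2:4]>>NC(=O)[C@@:5]12CCC[C@H:7]1[CH:9]=[CH:8][CH2:2][CH2:4]2`, and begin with the bonds that have to be made and broken. Two bonds form, C2-C4 and C7-C5. As drawn, nothing breaks outright: C2-C8, C9-C7 and C4-C5 each drop to a single bond, and C8-C9 rises to a double bond. The three methylene carbons of the tether stay as they are, the amide group stays on C5, and the drawn product carries a five-membered ring fused to a six-membered ring.

As drawn, from left to right, this step is an intramolecular Diels-Alder reaction.

We have a saddle point and a minimum on each side, all optimised at B3LYP-D3(BJ)/def2-SVP; every other level we look at today is a single point on those structures. At the saddle point the ring fusion is trans, and the carbonyl group on C5 is s-trans.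

Two questions are open. How high is the barrier at the level of the geometry, and how far does that number differ at each other level? And what is the reaction energy at each of them?

Unless something else is named, an energy here is an electronic energy at B3LYP-D3(BJ)/def2-SVP in the gas phase and a barrier is counted from the reactant at its lowest located minimum. The calculation gives a barrier of 19.7 kcal/mol in electronic energy above the reactant at its lowest located minimum at B3LYP-D3(BJ)/def2-SVP in the gas phase. Beside it stands a -29.2 kcal/mol reaction energy in electronic energy between the reactant and the product, each at its lowest located minimum at B3LYP-D3(BJ)/def2-SVP in the gas phase.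

Now we strip the dispersion term from that level and keep its basis set. This single point carries a barrier of 27.3 kcal/mol in electronic energy above the reactant at its lowest located minimum at B3LYP/def2-SVP//B3LYP-D3(BJ)/def2-SVP in the gas phase. With it comes a -23.1 kcal/mol reaction energy in electronic energy between the reactant and the product, each at its lowest located minimum at B3LYP/def2-SVP//B3LYP-D3(BJ)/def2-SVP in the gas phase. At B3LYP-D3(BJ)/def2-SVP, in electronic energy, the D3(BJ) dispersion term lowers the barrier, counted from the reactant at its lowest located minimum, by 7.6 kcal/mol.

Next we swap the basis set. Here we find a barrier of 27.5 kcal/mol in electronic energy above the reactant at its lowest located minimum at B3LYP/6-31G(d)//B3LYP-D3(BJ)/def2-SVP in the gas phase, and the step has a -22.4 kcal/mol reaction energy in electronic energy between the reactant and the product, each at its lowest located minimum at B3LYP/6-31G(d)//B3LYP-D3(BJ)/def2-SVP in the gas phase. With B3LYP-D3(BJ)/def2-SVP as the reference, B3LYP/6-31G(d)//B3LYP-D3(BJ)/def2-SVP gives a barrier, counted from the reactant at its lowest located minimum, that is 7.8 kcal/mol higher, in electronic energy in the gas phase.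

We keep that basis set and change to another functional. This single point yields a barrier of 21.6 kcal/mol in electronic energy above the reactant at its lowest located minimum at M06-2X/6-31G(d)//B3LYP-D3(BJ)/def2-SVP in the gas phase, and the step has a -34.5 kcal/mol reaction energy in electronic energy between the reactant and the product, each at its lowest located minimum at M06-2X/6-31G(d)//B3LYP-D3(BJ)/def2-SVP in the gas phase. With B3LYP-D3(BJ)/def2-SVP as the reference, M06-2X/6-31G(d)//B3LYP-D3(BJ)/def2-SVP gives a barrier, counted from the reactant at its lowest located minimum, that is 1.9 kcal/mol higher, in electronic energy in the gas phase.

Back with the basis set of the geometry, we try one more functional. Now the saddle point sits at a barrier of 23.8 kcal/mol in electronic energy above the reactant at its lowest located minimum at ωB97X-D/def2-SVP//B3LYP-D3(BJ)/def2-SVP in the gas phase, and the step has a -37.4 kcal/mol reaction energy in electronic energy between the reactant and the product, each at its lowest located minimum at ωB97X-D/def2-SVP//B3LYP-D3(BJ)/def2-SVP in the gas phase. With B3LYP-D3(BJ)/def2-SVP as the reference, ωB97X-D/def2-SVP//B3LYP-D3(BJ)/def2-SVP gives a barrier, counted from the reactant at its lowest located minimum, that is 4.1 kcal/mol higher, in electronic energy in the gas phase.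

Our remaining single point changes functional and basis set at once. It brings a barrier of 24.7 kcal/mol in electronic energy above the reactant at its lowest located minimum at ωB97M-V/def2-TZVP//B3LYP-D3(BJ)/def2-SVP in the gas phase, and the step has a -32.4 kcal/mol reaction energy in electronic energy between the reactant and the product, each at its lowest located minimum at ωB97M-V/def2-TZVP//B3LYP-D3(BJ)/def2-SVP in the gas phase. With B3LYP-D3(BJ)/def2-SVP as the reference, ωB97M-V/def2-TZVP//B3LYP-D3(BJ)/def2-SVP gives a barrier, counted from the reactant at its lowest located minimum, that is 5.0 kcal/mol higher, in electronic energy in the gas phase.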